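The bond to be made in `CS(=O)(=O)[C-:6]([N+:2](C)=[CH2:5])[C:8](C1CCC1)=[O:9]>>CS(=O)(=O)[C:6]1=[C:8](C2CCC2)[O:9][CH2:5][N:2]1C` is C5-O9, and no bond has to be broken outright: N2-C5 and C8-O9 drop to single bonds, and C6-C8 rises to a double bond. The step drawn here, read from left to right, is a ring closure of an acyl azomethine ylide to a 4-oxazoline. The molecule on the left carries two formal charges on neighbouring atoms, plus on N2 and minus on C6. N2 is joined to the methylene carbon C5 by a double bond, and C6 is joined to the acyl carbon C8, whose carbonyl oxygen is O9. The molecule on the right is neutral as drawn and holds a five-membered ring with one nitrogen and one oxygen in it. The new bond C5-O9 closes that ring, joining the methylene end to the carbonyl oxygen of the same molecule. O9 becomes a ring oxygen with two single bonds, and C6 and C8 become the two carbons of the ring's double bond. C5 carries two hydrogens, N2 a methyl group, C6 a methylsulfonyl group and C8 a cyclobutyl group. Everything here is at B3LYP-D3(BJ)/def2-SVP in the gas phase, the geometries and harmonic frequencies too; throughout this class one molecule becomes another; for both reaction energies the reactant side's energy is taken off the product side's: a difference between the reactant and the product, each at its lowest located minimum. This step's reaction energy is -11.4 kcal/mol in electronic energy and -10.0 kcal/mol with zero-point energy: a correction of +1.4 kcal/mol. The correction is a change in zero-point energy, the energy that every vibration keeps even at absolute zero: no molecule is gained or lost here, so the correction reflects stiffer or softer vibrations, not more or fewer of them. Taking every class together, over 17,607 computed steps in which one molecule becomes another, none larger than 26 non-hydrogen atoms, the median correction is 0.0 kcal/mol, four in five from -0.9 kcal/mol to +1.9 kcal/mol; so the rule by the count of molecules reads, for a step of no known class: its electronic reaction energy unchanged, with 1.9 kcal/mol as the margin. Within the class, over 55 counted steps, the correction has its median at +1.1 kcal/mol; +0.9 kcal/mol to +1.3 kcal/mol holds four of five; this step lies over that range. The class's own rule puts the reaction energy with zero-point energy of a further step of the class at its electronic reaction energy plus 1.1 kcal/mol, margin 0.2 kcal/mol, and at least four in five of the counted corrections lie that near the median; neither margin says how accurate a reaction energy is at this level: each measures the spread of the correction. On this step the rule by the count of molecules adds nothing: -11.4 kcal/mol against -10.0 kcal/mol computed, 1.4 kcal/mol apart, inside the count's margin of 1.9 kcal/mol. With the class known, -11.4 kcal/mol plus 1.1 kcal/mol comes to -10.3 kcal/mol, which leaves 0.3 kcal/mol to the computed -10.0 kcal/mol, outside the class's margin of 0.2 kcal/mol; of the two the class's rule lands nearer.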